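How high is the barrier for this azide and this alkyne, and how far does the number differ from one level of theory to another?

Let's begin with the drawing: `CS(=O)(=O)[N:8]=[N+:7]=[N-:6].C[C:2]#[C:5]C=O>>CS(=O)(=O)[n:8]1[n:7][n:6][c:2](C)[c:5]1C=O`. In the azide, N8 carries the methylsulfonyl group, and N6 is the terminal nitrogen. In the alkyne, C5 carries the aldehyde group and C2 carries the methyl group. N8-C5 and N6-C2 are the two new bonds. The product `Cc1nnn(S(C)(=O)=O)c1C=O` has a five-membered ring.

The step drawn here, read from left to right, is a 1,3-dipolar cycloaddition of an azide to an alkyne.

The saddle point and the minima on both sides were optimised at B3LYP-D3(BJ)/def2-SVP, and every other level here is a single point on those geometries. That leaves three questions. How high is the barrier at the geometry's own level? What does each other level give? How far does each of those values lie from the geometry's own?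

Unless something else is named, an energy here is an electronic energy at B3LYP-D3(BJ)/def2-SVP in the gas phase and a barrier is counted from the separated molecules. For this step, the geometry's own level gives a barrier that comes to 10.9 kcal/mol in electronic energy above the separated molecules at B3LYP-D3(BJ)/def2-SVP in the gas phase.

Now the single points, taken one functional after another. The first one gives a barrier that comes to 18.5 kcal/mol in electronic energy above the separated molecules at B3LYP/def2-SVP//B3LYP-D3(BJ)/def2-SVP in the gas phase. A change of basis set brings a barrier that comes to 10.5 kcal/mol in electronic energy above the separated molecules at B3LYP-D3(BJ)/6-31G(d)//B3LYP-D3(BJ)/def2-SVP in the gas phase. Another functional on the original basis set yields a barrier that comes to 11.2 kcal/mol in electronic energy above the separated molecules at PBE0-D3(BJ)/def2-SVP//B3LYP-D3(BJ)/def2-SVP in the gas phase. The last single point brings a barrier that comes to 15.4 kcal/mol in electronic energy above the separated molecules at M06-2X/6-31G(d)//B3LYP-D3(BJ)/def2-SVP in the gas phase.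

Now the reaction energies, in the same order of levels. The geometry's own level gives a reaction energy of -67.8 kcal/mol in electronic energy between the separate, relaxed molecules of the two sides at B3LYP-D3(BJ)/def2-SVP in the gas phase. The next level has a reaction energy of -60.1 kcal/mol in electronic energy between the separate, relaxed molecules of the two sides at B3LYP/def2-SVP//B3LYP-D3(BJ)/def2-SVP in the gas phase. Then comes a reaction energy of -67.9 kcal/mol in electronic energy between the separate, relaxed molecules of the two sides at B3LYP-D3(BJ)/6-31G(d)//B3LYP-D3(BJ)/def2-SVP in the gas phase. The list goes on with a reaction energy of -76.2 kcal/mol in electronic energy between the separate, relaxed molecules of the two sides at PBE0-D3(BJ)/def2-SVP//B3LYP-D3(BJ)/def2-SVP in the gas phase. It closes with a reaction energy of -70.9 kcal/mol in electronic energy between the separate, relaxed molecules of the two sides at M06-2X/6-31G(d)//B3LYP-D3(BJ)/def2-SVP in the gas phase.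

That leaves the barriers set against the geometry's own level, again in the same order. To begin, from B3LYP-D3(BJ)/def2-SVP to B3LYP/def2-SVP//B3LYP-D3(BJ)/def2-SVP the barrier, counted from the separated molecules, rises by 7.6 kcal/mol; both barriers are in electronic energy in the gas phase. Then, from B3LYP-D3(BJ)/def2-SVP to B3LYP-D3(BJ)/6-31G(d)//B3LYP-D3(BJ)/def2-SVP the barrier, counted from the separated molecules, moves by 0.4 kcal/mol: the two values count as about the same; both barriers are in electronic energy in the gas phase. Next, from B3LYP-D3(BJ)/def2-SVP to PBE0-D3(BJ)/def2-SVP//B3LYP-D3(BJ)/def2-SVP the barrier, counted from the separated molecules, moves by 0.3 kcal/mol: the two values count as about the same; both barriers are in electronic energy in the gas phase. Lastly, from B3LYP-D3(BJ)/def2-SVP to M06-2X/6-31G(d)//B3LYP-D3(BJ)/def2-SVP the barrier, counted from the separated molecules, rises by 4.5 kcal/mol; both barriers are in electronic energy in the gas phase. Outside that comparison, ωB97M-V/def2-TZVP, which benchmarks usually find more accurate, gives this step a barrier of 19.0 kcal/mol and a reaction energy of -65.0 kcal/mol on the same geometries.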